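Bonds to make and break in `C[C:3](/[CH:6]=[CH:7]\[CH:1]=[CH2:5])=[CH2:8]>>C[C:3]1=[CH:6][CH:7]=[CH:1][CH2:5][CH2:8]1`: C5-C8 is the one new bond, and the other five bonds that change keep their atoms and change order. As drawn, from left to right, this step is a 6 pi electrocyclic ring closure.

Note to self, reading the left side: `[CH2:5]=[CH:1]/[CH:7]=[CH:6]\[C:3](=[CH2:8])C` has a backbone of six carbons, running C5, C1, C7, C6, C3, C8, with double bonds C5-C1, C7-C6 and C3-C8 alternating with the single bonds C1-C7 and C6-C3. The central double bond, C7-C6, is drawn cis: C1 on C7 and C3 on C6 stand on the same side of it. Both ends of the backbone are plain methylene groups, C5 and C8, each with two hydrogens and one carbon neighbour. The one substituent is a methyl group on C3, the inner carbon next to the C8 end. C1, C7 and C6 each carry one hydrogen. The two ends therefore differ in their neighbours: C5 sits next to the hydrogen-bearing C1, C8 next to the methyl-bearing C3.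

Going across: C5 and C8 join, and that closes the ring. C5-C1, C7-C6 and C3-C8 each drop to a single bond. C1-C7 and C6-C3 each rise to a double bond. The count of double bonds goes from three to two, and the methyl group stays on C3. What is new in `C[C:3]1=[CH:6][CH:7]=[CH:1][CH2:5][CH2:8]1`: a six-membered carbon ring closed by the C5-C8 bond, with C5 and C8 now ring methylene groups bonded to each other, and C3 now a ring carbon bearing the methyl group and double-bonded to C6.

On geometries from B3LYP-D3(BJ)/def2-SVP throughout: electronic energies in the gas phase, with barriers from the reactant at its lowest located minimum. +2.1 kcal/mol: by so much this step's barrier moves from B3LYP-D3(BJ)/def2-SVP, 26.9 kcal/mol, to ωB97M-V/def2-TZVP, 29.0 kcal/mol. Among the 171 steps of its class computed alike the median move is +1.8 kcal/mol; between +1.0 kcal/mol and +3.1 kcal/mol lie eight of ten: this step lies inside that span. What to allow for on a next step of this class computed alike: 1.3 kcal/mol around the barrier at B3LYP-D3(BJ)/def2-SVP with the class's median added, as in eight of ten or more of these steps. On this step itself 26.9 kcal/mol with the median added gives 28.7 kcal/mol, 0.3 kcal/mol from the 29.0 kcal/mol at ωB97M-V/def2-TZVP: within that allowance.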